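Bonds to make and break come straight off the drawing: `C[C:6]1=[CH:2][C:5](=O)[C@:1]1(C)Oc1ccccc1>>C/[C:6]([CH:2]=[C:5]=O)=[C:1](/C)Oc1ccccc1`. The step drawn here, read from left to right, is an electrocyclic ring opening of a cyclobutenone to a vinylketene. On the left stands a four-membered ring of C1, C5, C2 and C6, with a double bond between C2 and C6 and a carbonyl group at C5. C1 is a stereocentre and carries a methyl group and a phenoxy group, C6 carries a methyl group, and C2 carries one hydrogen. C1-C5 breaks, and no new bond forms between atoms that were apart. The other changes are changes of bond type: C5-C2 rises to a double bond, C6-C1 rises to a double bond, and C2-C6 drops to a single bond. On the right is an open chain in which C5 has double bonds to C2 and to its oxygen, which makes up the ketene end. The alkene between C6 and C1 is drawn with its two methyl groups trans, which places the phenoxy group on C1 opposite the C2 arm on C6. The zero of every barrier is the reactant at its lowest located minimum; no structure was relaxed in a solvent model: each such model acts on the gas-phase geometries as they are; one level serves throughout, B3LYP-D3(BJ)/def2-SVP, and the energies are electronic. This step's barrier stands at 24.4 kcal/mol in the gas phase and at 26.0 kcal/mol in a conductor-like polarizable continuum model of acetonitrile; the shift with the change of medium is +1.6 kcal/mol. Among the steps counted for the class, 919 in all, the shift of the barrier has +1.4 kcal/mol as its median and +0.4 kcal/mol to +2.1 kcal/mol as the span of eight in ten; this step is one of the counted; it lies within that span. Where a further step of this class comes in, to get the barrier in the conductor-like model of acetonitrile, add 1.4 kcal/mol to the one in the gas phase; the margin on that is 1.0 kcal/mol, the farthest that the span runs from its median; the margin tells how well the one medium's barrier can stand in for the other's, nothing on the continuum model's accuracy; the margin of this class is larger than half of its median shift (1.0 kcal/mol against 1.4 kcal/mol): in eight of ten counted steps the barrier shifts the same way, by +0.4 kcal/mol at one end and +2.1 kcal/mol at the other. On the present step 24.4 kcal/mol plus 1.4 kcal/mol comes out at 25.8 kcal/mol, while the conductor-like model of acetonitrile gives 26.0 kcal/mol, so that 0.2 kcal/mol lies between the two, inside the margin; had nothing been added, 1.6 kcal/mol would lie between the two.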